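In `C=C/C=C/[c:5]1o[cH:3][cH:2][cH:1]1.COC(=O)[CH:8]=[CH2:4]>>C=C/C=C/[C@:5]12O[C@H:3]([CH:2]=[CH:1]1)[C@H:8](C(=O)OC)[CH2:4]2`, two bonds have to be made: C5-C4 and C3-C8. No bond breaks outright. C4-C8 drops to a single bond. C5-C1 and C2-C3 drop to single bonds as well, while C1-C2 rises to a double bond.

The step drawn here, read from left to right, is a Diels-Alder reaction.

Which atom meets which can be read off the drawing. In the furan, C5 and C3 flank the ring oxygen and are the two ends of the carbon chain C5, C1, C2, C3. C5 carries the open chain with its two double bonds, and C3 carries a hydrogen. In the other molecule, C4 is the methylene end and C8 carries the ester group. So C5 is joined to C4, C3 is joined to C8, and a new six-membered ring closes. The oxygen stays bonded to both C5 and C3 and ends up as a bridge across that ring.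

What stays open can be put as plain questions. How high is the barrier? From where is it counted? How far does it move when the structures stay and the level of theory changes? Where does the step end?

Take the height. The setting, unless another is named: electronic energy, ωB97M-V/def2-TZVP//B3LYP-D3(BJ)/def2-SVP, the gas phase, with a barrier measured from the separated molecules. The transition state considered here is endo, with the ester carbonyl group s-cis to the reacting C4-C8 double bond, and its reacting atoms form a ring of six atoms. This saddle point carries a barrier of 19.0 kcal/mol in electronic energy above the separated molecules at ωB97M-V/def2-TZVP//B3LYP-D3(BJ)/def2-SVP in the gas phase.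

From where is that counted? The separated molecules are one starting point. The complex of the two partners is another. Read from the complex, the saddle point carries a barrier of 23.8 kcal/mol in electronic energy above the complex of the two partners at ωB97M-V/def2-TZVP//B3LYP-D3(BJ)/def2-SVP in the gas phase.

How far apart do the two starting points lie at the level of the geometry itself? Counted from the complex of the two partners the barrier in electronic energy at B3LYP-D3(BJ)/def2-SVP in the gas phase is 6.7 kcal/mol higher than counted from the separated molecules. Keep basis-set superposition in mind: with a double-zeta basis, partners that sit close use each other's basis functions, so the complex and the saddle point both come out a few kcal/mol too low relative to the separated molecules.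

What happens when the structures are kept and the energy is evaluated anew? Keeping the structures of the saddle point and of the minima on both sides as B3LYP-D3(BJ)/def2-SVP gave them, the barrier in electronic energy above the separated molecules in the gas phase is 18.1 kcal/mol at B3LYP-D3(BJ)/def2-SVP, 26.5 kcal/mol at B3LYP/6-31G(d), 17.4 kcal/mol at B3LYP-D3(BJ)/6-31G(d) and 19.0 kcal/mol at ωB97M-V/def2-TZVP.

How large is each shift, read against the level of the geometry? Set against B3LYP-D3(BJ)/def2-SVP, B3LYP/6-31G(d)//B3LYP-D3(BJ)/def2-SVP raises the barrier, counted from the separated molecules, by 8.4 kcal/mol; both barriers are in electronic energy in the gas phase. Set against B3LYP-D3(BJ)/def2-SVP, B3LYP-D3(BJ)/6-31G(d)//B3LYP-D3(BJ)/def2-SVP moves the barrier, counted from the separated molecules, by 0.7 kcal/mol: the two values count as about the same; both barriers are in electronic energy in the gas phase.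

Where does the step end, once the bridged ring stands?

The path has a 3.5 kcal/mol reaction energy in electronic energy between the minima at the two ends of the path at B3LYP-D3(BJ)/def2-SVP in the gas phase. The step shows a -5.7 kcal/mol reaction energy in electronic energy between the minima at the two ends of the path at ωB97M-V/def2-TZVP//B3LYP-D3(BJ)/def2-SVP in the gas phase.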